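`CS[C:4](=[S:2])[O:5][C@@H:3](CC#N)[CH3:7]`

You want three bonds in view here, H7-S2, H7-C7 and C3-O5, and this is the reaction that holds them: `CS[C:4](=[S:2])[O:5][C@@H:3](CC#N)[CH3:7]>>CS[C:4]([SH:2])=[O:5].N#CC[CH:3]=[CH2:7]`. As drawn, from left to right, this step is a Chugaev elimination. What are you looking at on the left? A xanthate ester: C4 carries a methylsulfanyl group, a double bond to S2 and a single bond to O5, and O5 is joined to C3. What sits at C3? One hydrogen, a cyanomethyl group and the methyl carbon C7, which bears H7; C3 is a stereocentre as drawn. And on the right? You find two molecules. In one, C4 carries a methylsulfanyl group, a double bond to O5 and a single bond to S2, and S2 bears the former H7. The other is a terminal alkene with its double bond between C3 and C7 and a cyanomethyl group on C3. Which bonds are gone? C3-O5 breaks, and H7-C7 breaks. Which one is new? H7-S2 forms: H7 passes from C7 to S2. C7-C3 rises to a double bond, O5-C4 rises to a double bond, and C4-S2 drops to a single bond. At the transition state the reacting atoms form a ring of six atoms.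

By reaction energy is meant the difference between the separate, relaxed molecules of the two sides; all energies are electronic energies in the gas phase; both levels are run on one set of geometries, from B3LYP-D3(BJ)/def2-SVP. For this step the calculation gives a reaction energy of 16.9 kcal/mol at M06-2X/def2-TZVP and of 15.9 kcal/mol at ωB97M-V/def2-TZVP; that is a shift of -1.0 kcal/mol. Among the 148 steps counted for this class, shifts run from -1.5 kcal/mol to -0.3 kcal/mol in eight cases of ten, with a median of -0.8 kcal/mol; this step is among those counted and lies inside that span. Given a further step of the class, the reaction energy at ωB97M-V/def2-TZVP is estimated as the one at M06-2X/def2-TZVP less 0.8 kcal/mol, allowing 0.7 kcal/mol, as far as that span reaches from the median; the margin tells how well the one level can stand in for the other in this class, not how accurate either is. For this step the rule yields 16.9 kcal/mol less 0.8 kcal/mol, that is 16.1 kcal/mol; at ωB97M-V/def2-TZVP the calculation gives 15.9 kcal/mol; the difference, 0.2 kcal/mol, is inside the margin.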